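What can be read off the drawn structures? Both molecules, `C[C@@H:8]([OH:9])[C@H]1CN1` and `C[C@@H:8]([OH:9])CC(N)=O`, are alcohols. Their carbon C8 bears a methyl group, the oxygen O9 and the hydrogen H8, and H9 sits on O9. The fourth group on C8 is what differs. In the aziridin-2-yl member, a carbon of a three-membered ring of two carbons and one nitrogen is bound straight to C8. In the carbamoylmethyl member, a methylene stands on C8 and carries the amide group. Each varied group sits on an atom that loses a bond in the step. H8-H9 forms, C8-H8 and O9-H9 break, and C8-O9 rises to a double bond. The reacting atoms form a ring of four atoms at the transition state.

What should the varied group do to the barrier? The forecaster pictured H8 leaving with hydride-like character and H9 with proton-like character. It reasoned that C8 would take on positive, carbonyl-like character at the saddle point. The forecaster expected the bent ring bonds of the aziridin-2-yl group to lean into that center and stabilise the saddle point. The forecaster reasoned that the amide would withdraw electrons through the methylene and disfavor that charge on C8. It expected contacts between the amide and the hydroxyl to stabilise the starting minimum more than the saddle point. The forecaster concluded that the aziridin-2-yl member would have the lower barrier and that a definite gap would separate the two.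

What follows is electronic energy at ωB97M-V/def2-TZVP on geometries from B3LYP-D3(BJ)/def2-SVP in the gas phase wherever nothing else is named, with each barrier counted from the minimum at the reactant end of the path. The blind forecast that the aziridin-2-yl member would have the lower barrier does not hold: the barrier in electronic energy above the minimum at the reactant end of the path at ωB97M-V/def2-TZVP//B3LYP-D3(BJ)/def2-SVP in the gas phase for the carbamoylmethyl member, 85.5 kcal/mol, is lower than that for the aziridin-2-yl member, 87.1 kcal/mol. On the size of the gap, the blind forecast of 2.0 kcal/mol for the gap by which the aziridin-2-yl member would lie below the other, both barriers taken in electronic energy above the minimum at the reactant end of the path at ωB97M-V/def2-TZVP//B3LYP-D3(BJ)/def2-SVP in the gas phase, came out 3.6 kcal/mol too large. Going from one member to the other in the calculation, the barrier in electronic energy above the minimum at the reactant end of the path at ωB97M-V/def2-TZVP//B3LYP-D3(BJ)/def2-SVP in the gas phase of the carbamoylmethyl member lies 1.6 kcal/mol below that of the aziridin-2-yl member.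

What do the two transition states look like? The bond orders are of Wiberg's kind, in the IAO basis and the charges are IAO charges, at B3LYP-D3(BJ)/def2-SVP. The varied group stands on C8. The bond to ask about next is C8-H8, set against the forming H8-H9. C8-H8 is further along than H8-H9 at the transition state of the aziridin-2-yl member, and at the transition state of the carbamoylmethyl member, C8-H8 is further along than H8-H9.

And the hydroxyl end of the ring? At the transition state of the aziridin-2-yl member, H8-H9 is less advanced than O9-H9, and at the transition state of the carbamoylmethyl member, O9-H9 is further along than H8-H9.

Where on the path do the saddle points lie? The transition state is central in both members. Across the remaining measures of the reacting atoms, the two members are about the same in the mean share of their change in bond order that the three forming and breaking bonds have made, the charge on O9, the charge on H9 and the synchronicity, all at the transition state.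

Where does the step end? The reaction energy in electronic energy between the minima at the two ends of the path at ωB97M-V/def2-TZVP//B3LYP-D3(BJ)/def2-SVP in the gas phase for the aziridin-2-yl member, 19.4 kcal/mol, and that for the carbamoylmethyl member, 19.6 kcal/mol, are about the same.

What of the method that supplied the geometries? It gives a barrier for the aziridin-2-yl member of 84.4 kcal/mol in electronic energy above the minimum at the reactant end of the path at B3LYP-D3(BJ)/def2-SVP in the gas phase. For the other group it gives a barrier for the carbamoylmethyl member of 83.0 kcal/mol in electronic energy above the minimum at the reactant end of the path at B3LYP-D3(BJ)/def2-SVP in the gas phase.

One atom remains. H8 belongs both to the bond that breaks at C8 and to the bond that forms with H9. The charge on H8 at the transition state of the carbamoylmethyl member, -0.05 e, is more positive than that at the transition state of the aziridin-2-yl member, -0.10 e.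

Does the charge on H8 go along with the barrier in this pair?

In this pair the lower barrier in electronic energy above the minimum at the reactant end of the path at ωB97M-V/def2-TZVP//B3LYP-D3(BJ)/def2-SVP in the gas phase goes with the less negative charge on H8 at the transition state.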